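`Cl[C:3]([CH:4]=[C:6]=[O:7])=[O:9].O=[N+]([O-])c1cccc([CH:10]=[O:2])c1`

On C3 of `Cl[C:3]([CH:4]=[C:6]=[O:7])=[O:9]` sit a chlorine atom and the doubly bonded oxygen O9, and C3 is also joined to C4. C4 carries one hydrogen and is doubly bonded to C6, and C6 is doubly bonded to O7, so a cumulated chain of C4, C6 and O7 stands next to an acid chloride carbon. In `O=[N+]([O-])c1cccc([CH:10]=[O:2])c1` the reacting group is the aldehyde: C10 bears one hydrogen, is doubly bonded to O2 and is attached to a benzene ring, which carries a nitro group meta to C10. The reaction as drawn is `Cl[C:3]([CH:4]=[C:6]=[O:7])=[O:9].O=[N+]([O-])c1cccc([CH:10]=[O:2])c1>>O=[N+]([O-])c1cccc([C@H:10]2[O:9][C:3](Cl)=[CH:4][C:6](=[O:7])[O:2]2)c1`. The step drawn here, read from left to right, is a [4+2] cycloaddition of an alpha-oxoketene with a carbonyl compound to a 1,3-dioxin-4-one. The four-atom unit in the ketene is O9, C3, C4 and C6; the two-atom unit in the aldehyde is C10 and O2. Two bonds form and none breaks. O9-C10 joins the acid chloride oxygen to the aldehyde carbon, and C6-O2 joins the ketene carbon to the aldehyde oxygen. Within the four-atom unit, O9-C3 drops to a single bond, C4-C6 drops to a single bond and C3-C4 rises to a double bond. C10-O2 drops to a single bond. What is new in `[O:7]=[C:6]1[CH:4]=[C:3](Cl)[O:9][C@H:10](c2cccc([N+](=O)[O-])c2)[O:2]1` is a six-membered ring holding two oxygens, O9 and O2, both bonded to C10. C10 now bears these two oxygens, its hydrogen and the nitro-substituted benzene ring, and it is a stereocentre, drawn as one enantiomer. C3 retains its chlorine and C6 bears O7 as a carbonyl oxygen.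

Both barriers are electronic energies in the gas phase, counted from the complex of the two partners, on geometries from B3LYP-D3(BJ)/def2-SVP. The two molecules first bind to a complex that lies 5.9 kcal/mol below them at M06-2X/def2-TZVP; from the separated molecules the saddle point stands at 6.7 kcal/mol: the barriers here count from the complex, where the climb starts. The barrier of this step: 12.6 kcal/mol at M06-2X/def2-TZVP; 11.5 kcal/mol at ωB97M-V/def2-TZVP; the move, -1.1 kcal/mol. Over 248 steps of the class, computed alike, that change has a median of -1.1 kcal/mol; its middle eight tenths run from -1.5 kcal/mol to -0.7 kcal/mol: this step lies inside that span. What to allow for on a next step of this class computed alike: 0.4 kcal/mol around the barrier at M06-2X/def2-TZVP with the class's median added, as in eight of ten or more of these steps. On this step itself 12.6 kcal/mol with the median added gives 11.5 kcal/mol, 0.0 kcal/mol from the 11.5 kcal/mol at ωB97M-V/def2-TZVP: within that allowance; taken as it is, the barrier at M06-2X/def2-TZVP misses that at ωB97M-V/def2-TZVP by 1.1 kcal/mol; this step is one of the 248 steps counted.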